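I start with the drawing. The reactant is `C/C=C(/O)N(O)C(N)=O`, with labels `C/[CH:3]=[C:2](/O)[N:9](O)[C:6](N)=O`. C3 is an alkene carbon that carries a methyl group and one hydrogen. It is double bonded to C2. C2 bears a hydroxyl group and the nitrogen N9. N9 bears a hydroxyl group of its own and the carbonyl carbon C6. C6 carries an amino group and its oxygen. The product is `C[C@H](C(N)=O)/C(O)=N/O`.

What must change? C6-C3 forms. N9-C6 breaks. The link N9-C2 rises to a double bond. The link C2-C3 drops to a single bond. The carbamoyl group moves from nitrogen to carbon. The reacting atoms C3, C2, N9 and C6 form a ring of four atoms at the transition state.

Now the view from the structures alone. The forecaster reasoned that the two substituents on C2 would make C3 a nucleophilic carbon. It reasoned that C6 would be a weak electrophile, since the amino group and N9 were both thought to donate into the carbonyl group. The forecaster argued that this weak electrophile and the small ring would set the height of the barrier. The forecaster pictured C3 approaching the carbonyl carbon and C6 turning tetrahedral. The nitrogen was expected to leave only then. The forecaster concluded that C6-C3 would change before N9-C6. It reasoned that such a sequence would give a path in two stages over a single saddle point. The forecaster thought the product would be the more stable side, so the transition state should lie near the middle of the bond changes.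

Now I walk the path. Two conventions come in here. For the energies, unless something else is named, an energy here is an electronic energy at B3LYP-D3(BJ)/def2-SVP in the gas phase, and a barrier is counted from the minimum at the reactant end of the path. For the bonds, bond orders are Wiberg bond orders in the IAO basis and charges are IAO charges.

I look at the middle of the stretch and ask how close C3 stands to C6 there, and what N9 still has of C6. The calculation finds that at 50% of the stretch of the path in which the bonds change the electronic energy at B3LYP-D3(BJ)/def2-SVP in the gas phase is 51.2 kcal/mol above the minimum at the reactant end of the path, with C6-C3 at 2.27 Å (bond order 0.25), N9-C6 at 1.51 Å (0.82).

Where is the top? The transition state comes at 57% of the stretch of the path in which the bonds change. The climb comes out as a barrier in electronic energy above the minimum at the reactant end of the path at B3LYP-D3(BJ)/def2-SVP in the gas phase that comes to 53.5 kcal/mol. A single-point check on the same geometry gives a barrier in electronic energy above the minimum at the reactant end of the path at ωB97M-V/def2-TZVP//B3LYP-D3(BJ)/def2-SVP in the gas phase that comes to 53.5 kcal/mol. On the height, then: the blind forecast of 33.0 kcal/mol for the barrier in electronic energy above the minimum at the reactant end of the path at B3LYP-D3(BJ)/def2-SVP in the gas phase came out 20.5 kcal/mol too low.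

Next I ask when each of the two bonds crosses its midpoint. C6-C3 reaches half of its change at 59% of the stretch of the path in which the bonds change. N9-C6 reaches half of its change at 69% of that stretch. Turning to the sequence, the blind forecast that C6-C3 would change before N9-C6 along the path has the numbers leaning its way: they put C6-C3 ahead, though not by enough on every measure for a firm call.

Then the far end of the stretch. I look at the same two distances once the carbamoyl group has landed on C3. In the computed path, at 100% of the stretch of the path in which the bonds change the electronic energy at B3LYP-D3(BJ)/def2-SVP in the gas phase is 13.5 kcal/mol above the minimum at the reactant end of the path, with C6-C3 at 1.59 Å (bond order 0.89), N9-C6 at 2.18 Å (0.07).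

Two questions remain. How many stages does the path have? The blind forecast that the path would run in two stages does not hold: the path runs in one stage. As for where the saddle point lies among the bond changes, the forecast that the transition state would be central does not hold: judged by how far the bond changes have come, the transition state is early.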